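Exam question: follow the reaction `CC(C)[N:2]=[N+:4]=[N-:9].C[C:1]#[C:6]c1ccoc1>>CC(C)[n:2]1[n:4][n:9][c:6](-c2ccoc2)[c:1]1C` from its reactant end to its product end, and state where the transition state lies and how high it stands.

Two bonds have to form, N2-C1 and N9-C6, and none is drawn as breaking. N2 is the azide nitrogen that carries the isopropyl group, N4 is the central nitrogen with the formal positive charge, and N9 is the terminal nitrogen with the formal negative charge. C1 carries the methyl group and C6 carries the furan ring, and these two carbons are joined by the triple bond C1-C6. In the product `C[c:1]1[c:6](-c2ccoc2)[n:9][n:4][n:2]1C(C)C` the new ring runs through N2, N4, N9, C6 and C1, with the isopropyl group on N2, the methyl group on C1 and the furan ring on C6. N2-N4 and N4-N9 are drawn double in the azide and stand as ring bonds on the right, and the same goes for C1-C6, drawn triple in the alkyne. No atom is lost: the product holds all atoms of both molecules. The step drawn here, read from left to right, is a 1,3-dipolar cycloaddition of an azide to an alkyne.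

For the energies, what follows is electronic energy at B3LYP-D3(BJ)/def2-SVP in the gas phase, with each barrier counted from the complex of the two partners, wherever nothing else is named. For the bonds, by bond order is meant the Wiberg bond order in the IAO basis, by charge the IAO charge. The path runs in one stage.

Take the two forming bonds. What do N2-C1 and N9-C6 measure on the climb, and what energy goes with them? 26% of the way along the stretch of the path in which the bonds change, the electronic energy at B3LYP-D3(BJ)/def2-SVP in the gas phase lies 21.8 kcal/mol above the complex of the two partners; N2-C1 measures 2.24 Å (bond order 0.23), N9-C6 measures 2.25 Å (0.24).

Where does the transition state lie? The transition state is reached at 29% of the stretch of the path in which the bonds change.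

How far have the two forming bonds come there? Early or late is judged here by the bond orders: on average the two forming bonds have come 22% of their way at the transition state (early under 40%, late over 60%), which makes it early; the place on the way, in per cent of the stretch, is a second measure.

How high does the transition state stand? In the calculation the climb comes out as a 21.9 kcal/mol barrier at B3LYP-D3(BJ)/def2-SVP in the gas phase, in electronic energy, above the complex of the two partners. Beside it stands a 25.5 kcal/mol barrier at ωB97M-V/def2-TZVP//B3LYP-D3(BJ)/def2-SVP in the gas phase, in electronic energy, above the complex of the two partners.

What do N2-C1 and N9-C6 measure once the energy has passed the transition state? 50% of the way along the stretch of the path in which the bonds change, the electronic energy at B3LYP-D3(BJ)/def2-SVP in the gas phase lies 14.6 kcal/mol above the complex of the two partners; N2-C1 measures 1.98 Å (bond order 0.55), N9-C6 measures 1.94 Å (0.61).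

At that point, at 50% of that stretch the path is not yet at its end: the energy there lies 79.9 kcal/mol above the minimum at the product end of the path. The calculation gives a reaction energy of -65.3 kcal/mol at B3LYP-D3(BJ)/def2-SVP in the gas phase, in electronic energy, between the minima at the two ends of the path.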